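In `O=C(C(F)(F)F)[C:3]#[N+:7][S-:6]` the carbon C3 bears a carbonyl group, and that carbonyl carbon bears a trifluoromethyl group; the only other partner of C3 is N7, to which it is triply bonded. N7 carries a formal positive charge and is bonded on to S6, a terminal sulfur with a formal negative charge and no further substituent. In `C1C[C:5](=[O:1])CCO1` the reacting carbon C5 is the carbonyl carbon of a saturated ring of six atoms; it carries the exocyclic oxygen O1 and two ring methylene groups, and on either side two methylene groups separate it from the ring oxygen. The step as drawn is `O=C(C(F)(F)F)[C:3]#[N+:7][S-:6].C1C[C:5](=[O:1])CCO1>>O=C(C(F)(F)F)[C:3]1=[N:7][S:6][C:5]2(CCOCC2)[O:1]1`. The step drawn here, read from left to right, is a 1,3-dipolar cycloaddition of a nitrile sulfide to a carbonyl group. The chain C3, N7, S6 reacts at its two ends, C3 and S6, and the carbonyl group of the ring ketone reacts through both of its atoms, C5 and O1. Two bonds form: C3-O1 joins the acyl-bearing carbon to the ketone oxygen, and S6-C5 joins the terminal sulfur to the ketone carbon. Between atoms already bonded, C3-N7 is drawn as a triple bond on the left and as a double bond on the right, and O1-C5 drops to a single bond. Both formal charges are gone from the product. New in `O=C(C(F)(F)F)[C:3]1=[N:7][S:6][C:5]2(CCOCC2)[O:1]1` is a five-membered ring of C3, N7, S6, C5 and O1; C5 is now a spiro centre shared with the six-membered ring, and C3 still bears the trifluoroacetyl group.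

Barriers from the separated molecules, in electronic energy, in the gas phase, on geometries optimised at B3LYP-D3(BJ)/def2-SVP. This step's barrier is 12.6 kcal/mol at B3LYP/def2-SVP and 4.1 kcal/mol at B3LYP-D3(BJ)/def2-SVP: it moves by -8.5 kcal/mol. In its class, 35 steps computed alike, the same change comes to -7.5 kcal/mol in the median and to between -9.1 kcal/mol and -5.8 kcal/mol in eight of ten: this step lies inside that span. In eight of ten or more of these steps the class's median, added to the barrier at B3LYP/def2-SVP, gave the barrier at B3LYP-D3(BJ)/def2-SVP to within 1.7 kcal/mol: on a next step of the class computed alike allow for that much. This step's own sum, 5.1 kcal/mol, misses its barrier at B3LYP-D3(BJ)/def2-SVP by 1.0 kcal/mol: within the allowance; with nothing added the two barriers lie 8.5 kcal/mol apart; this step is itself among the 35 steps counted.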